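The question is this: in `COC(=O)[C:5]1=[C:10](c2cc(F)cc(F)c2)[N:8](C)[C:6](=[O:4])[C:2]1=[O:9]>>COC(=O)[C:5](/[C:10](c1cc(F)cc(F)c1)=[N:8]/C)=[C:2]=[O:9].[C-:6]#[O+:4]`, which bonds between the labelled atoms break, which change their drawn order, and what barrier does the step carry?

As drawn, from left to right, this step is a loss of carbon monoxide from a pyrrole-2,3-dione to an imidoylketene.

Two bonds break, N8-C6 and C6-C2, and no bond forms between atoms that were unconnected in the reactant. Both broken bonds end at C6, the carbonyl carbon that bears O4 and stands between N8 and C2 in a five-membered ring of N8, C6, C2, C5 and C10. With both of them gone, the ring is open and C6 keeps O4 as its sole partner. C6-O4 rises to a triple bond in the free molecule, drawn with a negative formal charge on C6 and a positive one on O4.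

The remaining ring atoms rearrange their bonds in the chain N8, C10, C5, C2. N8-C10 rises to a double bond, C5-C10 drops to a single bond, and C2-C5 rises to a double bond. C2, a carbonyl carbon in the reactant, ends with two neighbours, C5 and O9, and a double bond to each. Three groups sit on these atoms: a methyl group on N8, a difluorophenyl group on C10 with both fluorines meta to the point of attachment, and a methyl ester group on C5.

Every structure stays as optimised in the gas phase; a solvent model changes the energy alone; one level serves throughout, B3LYP-D3(BJ)/def2-SVP, and the energies are electronic; the zero of every barrier is the reactant at its lowest located minimum. This step's barrier is 44.7 kcal/mol in the gas phase and 47.8 kcal/mol in a conductor-like polarizable continuum model of toluene, and the shift is +3.1 kcal/mol. Among the steps counted for the class, 245 in all, a median shift of +2.8 kcal/mol is found, and a span of +2.1 kcal/mol to +3.2 kcal/mol for eight of ten; this step is one of the counted; it lies within that span. As for a further step of this class, the class's rule gives that step's barrier in the conductor-like model of toluene as the one in the gas phase plus 2.8 kcal/mol, plus or minus 0.7 kcal/mol (so far does the span reach from its median); the margin speaks of the shift alone and leaves open whether the continuum model is right. Worked through for this step, 44.7 kcal/mol plus 2.8 kcal/mol equals 47.5 kcal/mol; the calculation in the conductor-like model of toluene gives 47.8 kcal/mol, a distance of 0.3 kcal/mol, inside the margin; the barrier in the gas phase, left as it is, lies 3.1 kcal/mol from the value computed in the conductor-like model of toluene.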